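Both paths start from one molecule, `O=C[CH:6]=[C:3]=[CH:8][CH:1]=[O:2]`, an allene with a formyl group on each terminal carbon. Its three cumulated carbons are C6, C3 and C8: C3 stands in the centre with a double bond to each neighbour, and C6 and C8 each carry one hydrogen and one formyl group. With the atoms of the reacting end marked, the molecule reads `O=CC=C=[CH:8][CH:1]=[O:2]` for path 1 and `O=C[CH:6]=[C:3]=[CH:8][CH:1]=O` for path 2, and the labels name the same atoms in both. The formyl group on C8 is the reacting one: its carbon is C1, its oxygen O2 and its hydrogen H1. Both paths also share one loss: C1-C8 breaks on each of them. The paths part over where C1 goes and what becomes of H1.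

On path 1, `O=CC=C=[CH:8][CH:1]=[O:2]>>[O+:2]#[C-:1].O=CC=C=[CH2:8]`, H1 passes from C1 to C8: C8-H1 forms and C1-H1 breaks. C1-C8 breaks in the same step, and C1-O2 rises to a triple bond. The step releases carbon monoxide, `[C-:1]#[O+:2]`, and leaves the aldehyde `[CH2:8]=C=CC=O`, which has H1 on its terminal allene carbon. Three of the four named atoms, C1, C8 and H1, form a ring at the transition state, and C1-O2 lies outside it.

On path 2, `O=C[CH:6]=[C:3]=[CH:8][CH:1]=O>>O=C[CH:6]([C:3]#[CH:8])[CH:1]=O`, C1 shifts from C8 to C6 and keeps both its oxygen and its hydrogen: C1-C6 forms and C1-C8 breaks. C8-C3 rises to a triple bond and C6-C3 drops to a single bond. The product, `[CH:8]#[C:3][CH:6](C=O)[CH:1]=O`, is a single molecule, an alkyne in which C6 carries both formyl groups. The reacting atoms C1, C6, C3 and C8 form a ring of four atoms at the transition state. Path 1 breaks two bonds and forms one, and path 2 breaks one and forms one.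

How far has each changing bond come at each transition state? How high is each barrier? In what do the two transition states differ?

The bond orders are of Wiberg's kind, in the IAO basis, at B3LYP-D3(BJ)/def2-SVP. Take the hydrogen on path 1: C1-H1 has made 6% of its change in bond order at the transition state of path 1, and C8-H1 has made 5% of its change in bond order. For the bond between C1 and C8 at the same saddle point, C1-C8 has made 57% of its change in bond order. The three forming and breaking bonds have made 23% of their change in bond order on average.

Path 2 moves no hydrogen, and the bonds to ask about are the two at C1. For these bonds, C1-C6 has made 34% of its change in bond order at the transition state of path 2, and C1-C8 has made 71% of its change in bond order. The two forming and breaking bonds have made 52% of their change in bond order on average.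

Now the energies. What follows is electronic energy at ωB97M-V/def2-TZVP on geometries from B3LYP-D3(BJ)/def2-SVP in the gas phase wherever nothing else is named, with each barrier counted from the minimum at the reactant end of the path. In the calculation, going from path 1 to path 2 lowers the barrier in electronic energy above the minimum at the reactant end of the path at ωB97M-V/def2-TZVP//B3LYP-D3(BJ)/def2-SVP in the gas phase by 16.3 kcal/mol, from 76.2 kcal/mol to 59.9 kcal/mol. With these barriers in place, path 2 is favoured over path 1, of the paths computed.

How evenly do the bonds of each path move? The synchronicity at the transition state of path 2, 0.65, is larger than that at the transition state of path 1, 0.23. Where on its path does each transition state stand? The transition state of path 1 is early, and the transition state of path 2 is central. Which bond has come furthest among the three on path 1? At the transition state of path 1, C8-H1 is less advanced than C1-C8, and at the transition state of path 1, C1-C8 is further along than C1-H1. And of the two on path 2? C1-C8 is further along than C1-C6 at the transition state of path 2.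

Path 1 ends in two molecules and path 2 in one. How do the two ends compare in energy? The reaction energy in electronic energy between the minima at the two ends of the path at ωB97M-V/def2-TZVP//B3LYP-D3(BJ)/def2-SVP in the gas phase on path 1, -1.9 kcal/mol, is lower than that on path 2, 9.9 kcal/mol.

The level of the geometries has barriers of its own for the same two saddle points. It comes to a barrier on path 1 of 74.5 kcal/mol in electronic energy above the minimum at the reactant end of the path at B3LYP-D3(BJ)/def2-SVP in the gas phase. Its counterpart is a barrier on path 2 of 60.2 kcal/mol in electronic energy above the minimum at the reactant end of the path at B3LYP-D3(BJ)/def2-SVP in the gas phase.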